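Question: for the step `C=[C:1]=[C:9](N)[C:6](C)(N)[OH:3]>>C=[C:1]([OH:3])/[C:9](N)=[C:6](/C)N`, what happens at the reacting atoms, and how high is the barrier at each of the levels applied to it?

Answer. Start from the reactant `C=[C:1]=[C:9](N)[C:6](C)(N)[OH:3]` as drawn. C1 is the middle carbon of an allene unit: it carries a double bond to a terminal methylene end on one side and a double bond to C9 on the other. C9 bears an amino group and is singly bonded to C6. C6 is a saturated carbon with four different neighbours: C9, a methyl group, a second amino group and the hydroxyl oxygen O3. In the product `C=[C:1]([OH:3])/[C:9](N)=[C:6](/C)N` the hydroxyl group sits on C1. The terminal methylene group keeps its double bond to C1, and C6 keeps its methyl and amino groups.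

Reading the two drawings against each other gives the list of changes. C1-O3 forms. C6-O3 breaks. C9-C1 drops to a single bond. C9-C6 rises to a double bond. The hydroxyl group therefore moves as a whole from one end of the three-carbon chain to the other, and the double bond moves the opposite way. At the saddle point the reacting atoms C1, C9, C6 and O3 form a ring of four atoms.

The saddle point and the minima on both sides were optimised at B3LYP-D3(BJ)/def2-SVP; every other level is a single point on those geometries. Two things are open. How high is the climb to a four-membered ring of this kind? By how much does the number differ when another level is applied to the same set of structures?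

A convention comes before the energies: energies are given in electronic energy at B3LYP-D3(BJ)/def2-SVP in the gas phase, unless something else is named, and a barrier is counted from the minimum at the reactant end of the path. For the barriers themselves, on the geometries optimised at B3LYP-D3(BJ)/def2-SVP, the saddle point's and those of the minima on both sides, the barrier in electronic energy above the minimum at the reactant end of the path in the gas phase comes to 58.8 kcal/mol at B3LYP-D3(BJ)/def2-SVP, 58.8 kcal/mol at B3LYP/def2-SVP, 65.7 kcal/mol at M06-2X/def2-TZVP and 61.4 kcal/mol at ωB97M-V/def2-TZVP.

The reaction energies form a separate matter. At the geometry's own level the calculation yields a -14.7 kcal/mol reaction energy in electronic energy between the minima at the two ends of the path at B3LYP-D3(BJ)/def2-SVP in the gas phase. The second level in the series comes to a -14.5 kcal/mol reaction energy in electronic energy between the minima at the two ends of the path at B3LYP/def2-SVP//B3LYP-D3(BJ)/def2-SVP in the gas phase. The third level gives a -12.2 kcal/mol reaction energy in electronic energy between the minima at the two ends of the path at M06-2X/def2-TZVP//B3LYP-D3(BJ)/def2-SVP in the gas phase. The fourth gives a -11.7 kcal/mol reaction energy in electronic energy between the minima at the two ends of the path at ωB97M-V/def2-TZVP//B3LYP-D3(BJ)/def2-SVP in the gas phase.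

Now the shifts of the barrier against the geometry's own level, in the same order of levels. In electronic energy in the gas phase, the change from B3LYP-D3(BJ)/def2-SVP to B3LYP/def2-SVP//B3LYP-D3(BJ)/def2-SVP moves the barrier, counted from the minimum at the reactant end of the path, by 0.1 kcal/mol, which counts as about the same. In electronic energy in the gas phase, the change from B3LYP-D3(BJ)/def2-SVP to M06-2X/def2-TZVP//B3LYP-D3(BJ)/def2-SVP raises the barrier, counted from the minimum at the reactant end of the path, by 6.8 kcal/mol. In electronic energy in the gas phase, the change from B3LYP-D3(BJ)/def2-SVP to ωB97M-V/def2-TZVP//B3LYP-D3(BJ)/def2-SVP raises the barrier, counted from the minimum at the reactant end of the path, by 2.6 kcal/mol.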